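Three bonds have to change in `COC(=O)C[CH-:9][N+:1](C)(C)[CH2:8][CH3:6]>>[CH2:6]=[CH2:8].COC(=O)C[CH2:9][N:1](C)C`. H6-C9 forms, H6-C6 breaks and C8-N1 breaks. C6-C8 rises to a double bond. I look at the charges as drawn. C9 carries the negative charge and N1 the positive one, and these two atoms are bonded to each other. On the right side both formal charges are gone, and N1 is the nitrogen of a neutral tertiary amine. H6 has to pass from C6 to C9. A methylene carbon links C9 to the ester group, and nothing in that ester group changes in the drawing.

The step drawn here, read from left to right, is an alpha',beta elimination of a free ammonium ylide over five centres, the ylide carbon taking the beta hydrogen, giving an alkene and a tertiary amine.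

I fix the structures now. The saddle point and the minima on both sides were optimised at B3LYP-D3(BJ)/def2-SVP. Every other level is a single point on those same geometries. What is open? How high is the barrier at each level? How far apart do the numbers stand? And what does each level give for the whole reaction?

I need a reference number before anything else. Unless something else is named, an energy here is an electronic energy at B3LYP-D3(BJ)/def2-SVP in the gas phase, and a barrier is counted from the reactant at its lowest located minimum. For this step the calculation has a 9.2 kcal/mol barrier in electronic energy above the reactant at its lowest located minimum at B3LYP-D3(BJ)/def2-SVP in the gas phase.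

Now the other levels, one functional after another, one basis set after another. The first single point yields a 15.1 kcal/mol barrier in electronic energy above the reactant at its lowest located minimum at M06-2X/6-31G(d)//B3LYP-D3(BJ)/def2-SVP in the gas phase. Then I note a 16.7 kcal/mol barrier in electronic energy above the reactant at its lowest located minimum at M06-2X/def2-TZVP//B3LYP-D3(BJ)/def2-SVP in the gas phase. Switching to the third single point, I get a 12.9 kcal/mol barrier in electronic energy above the reactant at its lowest located minimum at ωB97X-D/def2-SVP//B3LYP-D3(BJ)/def2-SVP in the gas phase. The fourth one closes the series with a 15.0 kcal/mol barrier in electronic energy above the reactant at its lowest located minimum at ωB97X-D/def2-TZVP//B3LYP-D3(BJ)/def2-SVP in the gas phase.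

Now the other side of the step: the alkene `C=C` and the amine `COC(=O)CCN(C)C`. I start again with the level of the geometry, which has a reaction energy in electronic energy between the separate, relaxed molecules of the two sides at B3LYP-D3(BJ)/def2-SVP in the gas phase that comes to -33.0 kcal/mol. The first single point yields a reaction energy in electronic energy between the separate, relaxed molecules of the two sides at M06-2X/6-31G(d)//B3LYP-D3(BJ)/def2-SVP in the gas phase that comes to -30.5 kcal/mol. Then I note a reaction energy in electronic energy between the separate, relaxed molecules of the two sides at M06-2X/def2-TZVP//B3LYP-D3(BJ)/def2-SVP in the gas phase that comes to -32.3 kcal/mol. The third one brings a reaction energy in electronic energy between the separate, relaxed molecules of the two sides at ωB97X-D/def2-SVP//B3LYP-D3(BJ)/def2-SVP in the gas phase that comes to -32.6 kcal/mol. The fourth one closes the series with a reaction energy in electronic energy between the separate, relaxed molecules of the two sides at ωB97X-D/def2-TZVP//B3LYP-D3(BJ)/def2-SVP in the gas phase that comes to -34.6 kcal/mol.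

Back to the barrier. I want each shift against the level of the geometry, and I keep the same order. In electronic energy in the gas phase, the change from B3LYP-D3(BJ)/def2-SVP to M06-2X/6-31G(d)//B3LYP-D3(BJ)/def2-SVP raises the barrier, counted from the reactant at its lowest located minimum, by 5.9 kcal/mol. I take the next one: in electronic energy in the gas phase, the change from B3LYP-D3(BJ)/def2-SVP to M06-2X/def2-TZVP//B3LYP-D3(BJ)/def2-SVP raises the barrier, counted from the reactant at its lowest located minimum, by 7.5 kcal/mol. On to the third: in electronic energy in the gas phase, the change from B3LYP-D3(BJ)/def2-SVP to ωB97X-D/def2-SVP//B3LYP-D3(BJ)/def2-SVP raises the barrier, counted from the reactant at its lowest located minimum, by 3.7 kcal/mol. I finish with the fourth: in electronic energy in the gas phase, the change from B3LYP-D3(BJ)/def2-SVP to ωB97X-D/def2-TZVP//B3LYP-D3(BJ)/def2-SVP raises the barrier, counted from the reactant at its lowest located minimum, by 5.8 kcal/mol.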